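A: Let us begin with the rings. Here is compound P: `s1cc([nH]c1=O)-c1cc(c([c:3](c1)[NH:1][C:5](C1CC1)=[O:4])C)S(=O)(=O)NC1CCCC1`. A benzene ring sits at its centre, and a single bond joins that ring to a five-membered ring holding sulfur, nitrogen and a carbonyl carbon. A sulfonyl group leads from the benzene ring through a nitrogen to a cyclopentane ring, and a methyl group stands on the ring carbon beside C3.

B: The amide nitrogen N1 hangs on C3 and holds H1, while C5 carries O4 and a cyclopropane ring. Now compound Q: `c12n[c:9](sc2C[C@@H](NC(=O)c2[nH]c(Cl)c(Cl)c2)CC1)[NH:10][C:11](=[O:12])[C:6](=[O:8])OCC`. Its five-membered ring holds sulfur and nitrogen and shares an edge with a six-membered carbon ring. That carbon ring bears a stereocentre, and from there another amide leads to a pyrrole ring carrying chlorines.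

A: At the moving part, each nitrogen holds a hydrogen, a ring carbon and a carbonyl carbon. Each shows a rotation around the carbon-nitrogen bond in an N-aryl amide.

B: The differences sit at both ends of the axis. N1 stands on a benzene carbon, while N10 stands on C9, which lies between the ring sulfur and the ring nitrogen. C5 carries the cyclopropane ring, while C11 carries O12 and C6, the carbonyl carbon of an ethyl ester, with O8 on it.

A: OrbMol v2 (a neural network potential) yielded both geometries and energies. Take compound P first. Before the turn C3 of compound P stands on the side of O4, and after the turn H1 does.

B: C5-N1 of compound P moves from 1.38 Å through 1.45 Å at the saddle point to 1.38 Å. A turn about C3-N1 of compound P comes with the motion.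

A: The benzene ring, with all it carries, swings on that bond. The measure is gas-phase electronic energy, from the starting minimum.

B: The turn costs a 15.0 kcal/mol barrier for compound P.

A: Each barrier comes from one starting conformer only.

B: The end of compound P lies 2.3 kcal/mol above the start.

A: OrbMol v2 aims to copy ωB97M-V in def2-TZVPD. Now to the ester. Before the turn C9 of compound Q stands on the side of O12, and after the turn H10 does.

B: C11-N10 of compound Q reads 1.44 Å in the transition state, against 1.35 Å before the turn and 1.37 Å after the turn. The ester carbonyl has its own part here, with H10 on N10 and O8 on C6. Before the turn H10···O8 of compound Q is 2.2 Å, at the saddle point 3.3 Å, after the turn 4.0 Å.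

A: C6-C11 of compound Q turns as well on the way. The ethyl ester swings along with it.

B: This turn needs a 23.8 kcal/mol barrier for compound Q. The second minimum of compound Q sits 9.0 kcal/mol above the first.

A: Set the pair side by side. From compound P to compound Q the barrier goes up by 8.8 kcal/mol.

B: Cyclopropane stands against ester at the carbonyl, and benzene against the sulfur ring at the nitrogen, and then come the sulfonyl arm and the pyrrole amide. These molecules differ in more than the groups next to the axis.

A: Each value here belongs to its own drawing and its own path. One transition state was located per molecule, and more may exist.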